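In `N#CC/[CH:2]=[S+:8]/[O-:6].COC(=O)C[C:5]#[CH:3]>>COC(=O)C[C:5]1=[CH:3][C@@H:2](CC#N)[S:8][O:6]1` two bonds have to be made, C2-C3 and O6-C5, and none is drawn as breaking outright. C2-S8 drops to a single bond in the same step, and C3-C5, a triple bond on the left, is a double bond on the right. The product ring holds five atoms: C2, S8, O6, C5 and C3.

What is changed between the two reactions? The cyanomethyl member starts from `N#CC/[CH:2]=[S+:8]/[O-:6]`, the methoxymethyl member from `COC/[CH:2]=[S+:8]/[O-:6]`, and both meet the same molecule, `C#CCC(=O)OC`. The group that differs stands on C2, an atom that gains a bond in this step. Each group reaches C2 through a methylene carbon. Nothing else differs. Three questions are open. How high is the barrier with each group? Do the two new bonds look different at the transition state? Where does each reaction end?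

The height comes before the rest. Unless something else is named, barriers are counted from the separated molecules and given in electronic energy, in the gas phase, at ωB97M-V/def2-TZVP//B3LYP-D3(BJ)/def2-SVP. With the group on C2 exchanged, from the cyanomethyl member to the methoxymethyl member the barrier in electronic energy above the separated molecules at ωB97M-V/def2-TZVP//B3LYP-D3(BJ)/def2-SVP in the gas phase goes up by 1.4 kcal/mol, from 17.3 kcal/mol to 18.7 kcal/mol.

Now the transition states. C2-C3 is the bond to take up directly, with the group on one of its two atoms. O6-C5 touches neither C2 nor the group, and it comes next. How far has each come at the saddle point, and how long is each there? Bond orders are Wiberg bond orders in the IAO basis, at B3LYP-D3(BJ)/def2-SVP. On the position along the path, the transition state is early in both members. Bond by bond, the two members are about the same in the C2-C3 distance, the O6-C5 distance, the mean share of their change in bond order that the two forming bonds have made and the synchronicity, all at the transition state. Within the methoxymethyl member, at the transition state of the methoxymethyl member, C2-C3 is further along than O6-C5.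

Where does the step end? Both products hold the new ring with C3-C5 as its double bond, and each keeps its group on C2. Between the two ends of the path, the reaction energy in electronic energy between the separate, relaxed molecules of the two sides at ωB97M-V/def2-TZVP//B3LYP-D3(BJ)/def2-SVP in the gas phase for the cyanomethyl member, -58.9 kcal/mol, is lower than that for the methoxymethyl member, -55.3 kcal/mol.

One question is left: how far does the effect of the group on the barrier hang on the method? The energies can also be taken at the level that produced the geometries. There, the barrier in electronic energy above the separated molecules at B3LYP-D3(BJ)/def2-SVP in the gas phase for the cyanomethyl member, 6.7 kcal/mol, and that for the methoxymethyl member, 7.6 kcal/mol, are about the same.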